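`CC(C)C[C@@:6]1(C)[CH:1]=[CH:2][CH2:3][S:4]1(=O)=O`

A synthetic chemist can read this pair straight from the drawing. Each compound is a five-membered cyclic sulfone with one double bond in the ring. The ring runs from S4 through C6, C1, C2 and C3 back to S4, and the double bond lies between C1 and C2. C3 is a plain methylene attached to sulfur. C6, on the other side of sulfur, is quaternary: it carries a methyl in both compounds, plus an isobutyl chain in `CC(C)C[C@@:6]1(C)[CH:1]=[CH:2][CH2:3][S:4]1(=O)=O` and a 4-pyridyl ring in `C[C@:6]1(c2ccncc2)[CH:1]=[CH:2][CH2:3][S:4]1(=O)=O`. That group is the one change, and it sits directly on an atom that loses a bond. The reaction takes sulfur dioxide out of the ring: C6-S4 and C3-S4 both break, C6-C1 and C2-C3 rise to double bonds, and C1-C2 drops to a single bond, leaving a diene. For the isobutyl member the whole change is `CC(C)C[C@@:6]1(C)[CH:1]=[CH:2][CH2:3][S:4]1(=O)=O>>CC(C)C/[C:6](C)=[CH:1]/[CH:2]=[CH2:3].O=[S:4]=O`.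

The forecaster reasoned that C6 would take on partial radical and partial cationic character as its bond to sulfur stretched. It thought an aryl ring on C6 would spread that character into its pi system and start to conjugate with the forming diene. The forecaster argued that the electron-poor pyridine ring would blunt the help for positive charge, but it reasoned that the ring would still take up radical character. An isobutyl chain was expected to give only weak help and no conjugation. The forecaster expected the 4-pyridyl member to have the lower barrier, and it judged that the ring's electron deficiency and a twist forced by the methyl would offset part of the benefit. It also guessed a size for the gap.

Unless something else is named, an energy here is an electronic energy at ωB97M-V/def2-TZVP on geometries from B3LYP-D3(BJ)/def2-SVP in the gas phase, and a barrier is counted from the reactant at its lowest located minimum. The blind forecast that the 4-pyridyl member would have the lower barrier holds: the barrier in electronic energy above the reactant at its lowest located minimum at ωB97M-V/def2-TZVP//B3LYP-D3(BJ)/def2-SVP in the gas phase for the isobutyl member, 36.0 kcal/mol, is higher than that for the 4-pyridyl member, 32.6 kcal/mol. Now the size of the effect: the blind forecast of 2.5 kcal/mol for the gap by which the 4-pyridyl member would lie below the other, both barriers taken in electronic energy above the reactant at its lowest located minimum at ωB97M-V/def2-TZVP//B3LYP-D3(BJ)/def2-SVP in the gas phase, came out 0.9 kcal/mol too small, which counts as a hit. Side by side, the barrier in electronic energy above the reactant at its lowest located minimum at ωB97M-V/def2-TZVP//B3LYP-D3(BJ)/def2-SVP in the gas phase of the 4-pyridyl member lies 3.4 kcal/mol below that of the isobutyl member.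

The next place to look is the transition state of each compound. How far have the bonds gone there, and does the change on C6 show up? The bond orders are of Wiberg's kind, in the IAO basis and the charges are IAO charges, at B3LYP-D3(BJ)/def2-SVP. The transition state is central in both members. The group stands on C6. The bond to ask about now is C6-S4, and its partner is C3-S4. C6-S4 is further along than C3-S4 at the transition state of the isobutyl member. Turning to both compounds, the two members are about the same in the mean share of their change in bond order that the two breaking bonds have made and the charge on S4, all at the transition state.

What does the carbon with the changed group carry at that point? The charge on C6 at the transition state of the isobutyl member, 0.04 e, is more positive than that at the transition state of the 4-pyridyl member, 0.00 e. At the methylene end the calculation shows C3 with a charge of -0.35 e at the transition state of the isobutyl member, and beside it C3 with a charge of -0.33 e at the transition state of the 4-pyridyl member. How evenly do the two breaking bonds change? The synchronicity at the transition state of the isobutyl member, 0.79, is smaller than that at the transition state of the 4-pyridyl member, 0.91.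

Where does the step end? It ends at the diene and sulfur dioxide: the reaction energy in electronic energy between the separate, relaxed molecules of the two sides at ωB97M-V/def2-TZVP//B3LYP-D3(BJ)/def2-SVP in the gas phase for the 4-pyridyl member, 13.6 kcal/mol, is lower than that for the isobutyl member, 15.9 kcal/mol. Finally, the barrier in electronic energy above the reactant at its lowest located minimum at B3LYP-D3(BJ)/def2-SVP in the gas phase for the isobutyl member, 22.5 kcal/mol, is higher than that for the 4-pyridyl member, 18.1 kcal/mol.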